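The question is which bonds change, and between which atoms, in the step `O=[c:1]1[o:9][n:2][c:8](-[c:7]2ccc(-c3ccc(Br)cc3)nc2)[o:4]1>>O=[C:1]=[O:9].Brc1ccc(-c2cc[c:7]([N:2]=[C:8]=[O:4])cn2)cc1`. As drawn, from left to right, this step is a loss of carbon dioxide from a dioxazolone to an isocyanate (the Lossen type).

The reactant is a five-membered ring built from C1, O9, N2, C8 and O4. C1 is a carbonyl carbon: it carries an oxygen outside the ring by a double bond and stands between the two ring oxygens, O9 and O4. O9 is joined to N2, which gives the ring a nitrogen-oxygen single bond. N2 carries a double bond to C8 and bears no other group. C8 is bonded to O4, and O4 closes the ring at C1. The one substituent on the ring stands on C8: a pyridine ring attached through its carbon C7. C7 lies one carbon away from the pyridine nitrogen. On the other side of that nitrogen, the adjacent ring carbon carries a phenyl ring with bromine at the position opposite its link. None of the reacting atoms bears a hydrogen.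

The five-membered ring opens at two places: N2-O9 breaks, and C1-O4 breaks. These two cuts separate C1, with its outer oxygen and O9, from the chain of N2, C8 and O4. The third bond lost is the link between the two rings: C7-C8 breaks. In the same step C7-N2 forms, the one new single bond, and it places the pyridine carbon C7 on the neighbouring atom of the old ring. O9-C1 rises to a double bond, and C8-O4 rises to a double bond.

What is new in the products is a free carbon dioxide, with C1 doubly bonded to O9 and to its original carbonyl oxygen, and an isocyanate on the pyridine ring: C7 now bears N2, and C8 bears double bonds to N2 and to O4.

Both barriers count from the reactant at its lowest located minimum, at B3LYP-D3(BJ)/def2-SVP, with geometries and harmonic frequencies of that level, as an ideal gas at 298.15 K and 1 atm; in this class one molecule passes through the saddle point. From electronic to Gibbs free energy a barrier adds three changes: zero-point energy, thermal enthalpy, and entropy times minus the temperature. 42.1 kcal/mol in electronic energy, 37.4 kcal/mol in free energy: a correction of -4.7 kcal/mol. By itself the entropy term is -2.2 kcal/mol: on one molecule's way to the saddle point, translation and nearly all rotation stay as they were. 233 reactions of the class are counted: their median correction is -4.2 kcal/mol, and four of five run from -4.8 kcal/mol to -3.7 kcal/mol; here it lies inside that range. What to try on a further reaction of the class: take off 4.2 kcal/mol, allow a margin of 0.6 kcal/mol; at least four cases in five stayed inside that. Here: 42.1 kcal/mol less 4.2 kcal/mol leaves 37.9 kcal/mol, against 37.4 kcal/mol computed: 0.5 kcal/mol apart, inside the margin.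

How often such an estimate holds was counted on some computed cases of the class; for further cases it may hold less often.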